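Start with the groups that sit on and next to the reacting atoms, which you can read straight from the reaction as drawn: `COC(=O)C[C@:5]1(c2ccccc2)[CH2:2][C:1](=O)[O:3]1>>COC(=O)C[C:5](c1ccccc1)=[CH2:2].O=[C:1]=[O:3]`.

As drawn, from left to right, this step is a loss of carbon dioxide from a beta-lactone ([2+2] cycloreversion to an alkene).

What do you have on the left? One molecule, built around a lactone ring of four members. Walk round that ring: C5 is joined to O3, O3 to the carbonyl carbon C1, C1 to the methylene carbon C2, and C2 back to C5. Which ring atom carries the substituents? C5 does. It bears a phenyl ring directly, and it also bears a methylene group, which in turn carries a methyl ester. With O3 and C2, that makes four different groups on C5, and the drawing marks it as a stereocentre. C2 bears two hydrogens beside its two ring bonds. C1 bears a carbonyl oxygen beside O3 and C2. O3 has its two ring bonds and nothing else.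

Which bonds change? Two bonds break, C2-C1 and C5-O3, and they lie on opposite sides of the ring. The other two ring bonds remain: C2-C5 rises to a double bond, and O3-C1 rises to a double bond. The phenyl ring and the ester group have no bond on this list.

What comes out? Two molecules, and the ring is gone. The alkene has C2-C5 as its new double bond, with C2 as a terminal methylene and C5 bearing the phenyl ring and the ester side chain, and it has no stereocentre. In carbon dioxide, C1 bears O3 and the carbonyl oxygen, each by a double bond.

Counted from the reactant at its lowest located minimum; in this class one molecule passes through the saddle point; all at B3LYP-D3(BJ)/def2-SVP in the gas phase, the geometries and harmonic frequencies too.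

Vibrations keep half a quantum each even at absolute zero: the zero-point energy; its change on the way to the saddle point goes into the barrier.

30.8 kcal/mol in electronic energy, 29.2 kcal/mol with zero-point energy: a correction of -1.6 kcal/mol.

In the 170 reactions counted for this class the median correction is -2.4 kcal/mol, four in five from -2.8 kcal/mol to -2.0 kcal/mol.

For a further reaction of the class: its electronic barrier less 2.4 kcal/mol, margin 0.4 kcal/mol: enough in at least four of five counted reactions.

For this reaction the median correction gives 28.4 kcal/mol, the computed barrier 29.2 kcal/mol: a gap of 0.8 kcal/mol, outside the margin. With the geometries unchanged, a better level, ωB97M-V/def2-TZVP, gives this step an electronic barrier of 39.9 kcal/mol.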